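The ring I look at is the one of five reacting atoms at the saddle point of this reaction: `C1CC1[N+:5](=[CH2:8])[O-:7].CC(C)C[C:4]#[CH:3]>>CC(C)C[C:4]1=[CH:3][CH2:8][N:5](C2CC2)[O:7]1`. Going round it, the atoms are C8, N5, O7, C4 and C3.

As drawn, from left to right, this step is a 1,3-dipolar cycloaddition of a nitrone to an alkyne.

The nitrone carries a cyclopropyl group on N5, with a positive formal charge on N5 and a negative one on O7. The alkyne is terminal: C3 bears a hydrogen and C4 bears the isobutyl chain. Two bonds form, C8-C3 and O7-C4. C8-N5 drops to a single bond, and C3-C4 goes from a triple to a double bond. In the drawn product the formal charges on N5 and O7 are gone.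

As someone who makes rings like this, I have two plain questions. How high is the barrier? And how far does that figure differ from one level of theory to another?

The saddle point and the minima on both sides were optimised at B3LYP-D3(BJ)/def2-SVP, and every other level here is a single point on those geometries. The level is B3LYP-D3(BJ)/def2-SVP in the gas phase, the energies are given in electronic energy and a barrier is counted from the separated molecules, unless something else is named.

Start with the neighbouring level that differs in its basis set alone: in electronic energy in the gas phase, the change from B3LYP-D3(BJ)/def2-SVP to B3LYP-D3(BJ)/6-31G(d)//B3LYP-D3(BJ)/def2-SVP moves the barrier, counted from the separated molecules, by 0.9 kcal/mol: the two values count as about the same. Next, on the basis set of the geometry's own level, in electronic energy in the gas phase, the change from B3LYP-D3(BJ)/def2-SVP to B3LYP/def2-SVP//B3LYP-D3(BJ)/def2-SVP raises the barrier, counted from the separated molecules, by 6.6 kcal/mol. For the remaining level of this family, in electronic energy in the gas phase, the change from B3LYP-D3(BJ)/def2-SVP to B3LYP/6-31G(d)//B3LYP-D3(BJ)/def2-SVP raises the barrier, counted from the separated molecules, by 5.6 kcal/mol. Two other functionals remain. With the first of them, in electronic energy in the gas phase, the change from B3LYP-D3(BJ)/def2-SVP to PBE0-D3(BJ)/def2-TZVP//B3LYP-D3(BJ)/def2-SVP raises the barrier, counted from the separated molecules, by 2.2 kcal/mol. With the second, in electronic energy in the gas phase, the change from B3LYP-D3(BJ)/def2-SVP to M06-2X/def2-TZVP//B3LYP-D3(BJ)/def2-SVP raises the barrier, counted from the separated molecules, by 6.2 kcal/mol.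

What do the barriers themselves come to, in that same order? The starting point is an 8.7 kcal/mol barrier in electronic energy above the separated molecules at B3LYP-D3(BJ)/def2-SVP in the gas phase. The neighbour on the other basis set has a 7.8 kcal/mol barrier in electronic energy above the separated molecules at B3LYP-D3(BJ)/6-31G(d)//B3LYP-D3(BJ)/def2-SVP in the gas phase. Next stands a 15.3 kcal/mol barrier in electronic energy above the separated molecules at B3LYP/def2-SVP//B3LYP-D3(BJ)/def2-SVP in the gas phase. Then comes a 14.3 kcal/mol barrier in electronic energy above the separated molecules at B3LYP/6-31G(d)//B3LYP-D3(BJ)/def2-SVP in the gas phase. The fifth entry is a 10.9 kcal/mol barrier in electronic energy above the separated molecules at PBE0-D3(BJ)/def2-TZVP//B3LYP-D3(BJ)/def2-SVP in the gas phase. The last is a 14.9 kcal/mol barrier in electronic energy above the separated molecules at M06-2X/def2-TZVP//B3LYP-D3(BJ)/def2-SVP in the gas phase.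

Now the other end of the step: how much energy separates the product from the two starting molecules? The geometry's own level gives a reaction energy of -51.7 kcal/mol in electronic energy between the separate, relaxed molecules of the two sides at B3LYP-D3(BJ)/def2-SVP in the gas phase. Its neighbour on the other basis set gives a reaction energy of -53.9 kcal/mol in electronic energy between the separate, relaxed molecules of the two sides at B3LYP-D3(BJ)/6-31G(d)//B3LYP-D3(BJ)/def2-SVP in the gas phase. Next in the row stands a reaction energy of -45.6 kcal/mol in electronic energy between the separate, relaxed molecules of the two sides at B3LYP/def2-SVP//B3LYP-D3(BJ)/def2-SVP in the gas phase. Then comes a reaction energy of -47.7 kcal/mol in electronic energy between the separate, relaxed molecules of the two sides at B3LYP/6-31G(d)//B3LYP-D3(BJ)/def2-SVP in the gas phase. The fifth entry is a reaction energy of -54.0 kcal/mol in electronic energy between the separate, relaxed molecules of the two sides at PBE0-D3(BJ)/def2-TZVP//B3LYP-D3(BJ)/def2-SVP in the gas phase. The row closes with a reaction energy of -49.5 kcal/mol in electronic energy between the separate, relaxed molecules of the two sides at M06-2X/def2-TZVP//B3LYP-D3(BJ)/def2-SVP in the gas phase.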